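The reactant is built on a five-membered ring that holds one oxygen atom. In `COC(=O)[C:9]1=[C:6](COC(C)=O)[O:1][C:10](=[O:8])[C:2]1=[O:4]`, C10 carries the carbonyl oxygen O8 and is bonded to the ring oxygen O1 on one side and to C2 on the other. C2 carries the ketone oxygen O4 and is joined to C9, which bears the methyl ester group. C9 is doubly bonded to C6, which bears the acetoxymethyl group and closes the ring through O1. The reaction as drawn is `COC(=O)[C:9]1=[C:6](COC(C)=O)[O:1][C:10](=[O:8])[C:2]1=[O:4]>>COC(=O)[C:9]([C:6](COC(C)=O)=[O:1])=[C:2]=[O:4].[C-:10]#[O+:8]`. As drawn, from left to right, this step is a loss of carbon monoxide from a furan-2,3-dione to an alpha-oxoketene.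

Two bonds must break, O1-C10 and C10-C2, and both of them end at C10. The structures also show that O1-C6 rises to a double bond, that C2-C9 rises to a double bond, that C10-O8 rises to a triple bond and that C9-C6 drops to a single bond. On the product side, C10 and O8 have left as carbon monoxide, while C2 and O4 form the ketene unit on C9, beside the ester group and the new ketone at C6.

How high is the saddle point between these structures? Does one number describe it once the kind of energy changes? Where, relative to the reactant, does the path end?

Throughout this discussion, energies are given in electronic energy at ωB97M-V/def2-TZVP//B3LYP-D3(BJ)/def2-SVP in the gas phase, unless something else is named, and a barrier is counted from the reactant at its lowest located minimum. The calculation finds a barrier of 25.0 kcal/mol in electronic energy above the reactant at its lowest located minimum at ωB97M-V/def2-TZVP//B3LYP-D3(BJ)/def2-SVP in the gas phase.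

The first correction to that bare figure leaves a barrier of 22.4 kcal/mol in electronic energy with zero-point energy above the reactant at its lowest located minimum at ωB97M-V/def2-TZVP//B3LYP-D3(BJ)/def2-SVP in the gas phase. Next comes a barrier of 23.0 kcal/mol in enthalpy above the reactant at its lowest located minimum at ωB97M-V/def2-TZVP//B3LYP-D3(BJ)/def2-SVP in the gas phase.

The free energy of activation is the difference in Gibbs free energy between the saddle point and the reactant. For this step, the harmonic treatment yields a barrier of 21.7 kcal/mol in free energy (harmonic, 1 atm) above the reactant at its lowest located minimum at ωB97M-V/def2-TZVP//B3LYP-D3(BJ)/def2-SVP in the gas phase. Expressed as a shift, going from electronic energy to free energy (harmonic, 1 atm) at B3LYP-D3(BJ)/def2-SVP in the gas phase lowers the barrier, counted from the reactant at its lowest located minimum, by 3.3 kcal/mol.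

The treatment of low modes is the next choice. Here the step has a barrier of 21.7 kcal/mol in free energy (low modes after Grimme, 1 atm) above the reactant at its lowest located minimum at ωB97M-V/def2-TZVP//B3LYP-D3(BJ)/def2-SVP in the gas phase. The matching shift reads differently in its last digit: going from electronic energy to free energy (low modes after Grimme, 1 atm) at B3LYP-D3(BJ)/def2-SVP in the gas phase lowers the barrier, counted from the reactant at its lowest located minimum, by 3.2 kcal/mol.

The standard state remains. One version of the barrier is a barrier of 21.7 kcal/mol in free energy (harmonic, 1 M) above the reactant at its lowest located minimum at ωB97M-V/def2-TZVP//B3LYP-D3(BJ)/def2-SVP in the gas phase. The other is a barrier of 21.7 kcal/mol in free energy (low modes after Grimme, 1 M) above the reactant at its lowest located minimum at ωB97M-V/def2-TZVP//B3LYP-D3(BJ)/def2-SVP in the gas phase.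

The path then reaches the ketene and carbon monoxide. The step has a 12.9 kcal/mol reaction energy in electronic energy between the minima at the two ends of the path at B3LYP-D3(BJ)/def2-SVP in the gas phase. It also has a 7.4 kcal/mol reaction energy in electronic energy between the minima at the two ends of the path at ωB97M-V/def2-TZVP//B3LYP-D3(BJ)/def2-SVP in the gas phase.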